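`COC(=O)C1(C(=O)OC)CC[C:9](=[O+:4][O-:7])CC1`

Which bonds have to be made and broken between C9, O4 and O7 in `COC(=O)C1(C(=O)OC)CC[C:9](=[O+:4][O-:7])CC1>>COC(=O)C1(C(=O)OC)CC[C:9]2(CC1)[O:4][O:7]2`? The step drawn here, read from left to right, is a closure of a carbonyl oxide to a dioxirane. C9-O7 is the one bond to be made, and it closes a ring. No bond is drawn as broken between these atoms. C9-O4, drawn double on the left, drops to a single bond on the right. Each side of the arrow holds one molecule, and the two have the same atoms.

The reactant is built on a six-membered ring of carbon atoms. One ring carbon bears two methyl ester groups. The ring carbon across from it is C9, with two methylene groups on each side between them. C9 carries no hydrogen and has three neighbours as drawn. O4 carries a formal positive charge. O7 is the terminal atom of the open chain of C9, O4 and O7, and it carries a formal negative charge.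

The product is a neutral spiro compound, in which a three-membered ring of one carbon and two oxygen atoms shares a single atom with the six-membered ring. That shared atom is C9, which has four neighbours as drawn. O4 and O7 are both ring atoms there, and neither carries a formal charge.

In this class one molecule becomes another; geometries, harmonic frequencies and energies are all computed at B3LYP-D3(BJ)/def2-SVP in the gas phase; the two reaction energies told here are taken between the reactant and the product, each at its lowest located minimum, as the product side's energy less the reactant side's; free energies are for ideal gases at 298.15 K, each species at 1 atm; the entropy term of a correction is minus that temperature times the change of entropy, so a loss of entropy gives it a plus sign. A correction of +1.6 kcal/mol leads from this step's reaction energy of -21.0 kcal/mol in electronic energy to -19.4 kcal/mol in free energy. +1.1 kcal/mol is the entropy term by itself: with the count of molecules unchanged, translation carries over and rotation nearly so; zero-point energy and thermal enthalpy make up the other +0.5 kcal/mol of the correction. Leaving the class aside and counting all 17,607 computed steps in which one molecule becomes another, none larger than 26 non-hydrogen atoms, the corrections centre on a median of +0.1 kcal/mol, with four in five between -1.6 kcal/mol and +3.1 kcal/mol; for any such step of a class not counted here the rule by the count of molecules lets the electronic reaction energy stand as the estimate; margin 3.0 kcal/mol. Among 32 counted steps of this class the median correction is +1.1 kcal/mol; +0.3 kcal/mol to +1.6 kcal/mol holds four in five; this step lies at the upper end of that range. The reaction energy in free energy of a further step of this class is estimated as its electronic reaction energy plus 1.1 kcal/mol, the margin being 0.8 kcal/mol, that range's farthest reach from its median, which covers at least four in five of the counted steps; the margins told here describe the correction's spread, not the reaction energy's accuracy; this class's margin exceeds half of its median correction (0.8 kcal/mol against 1.1 kcal/mol): four in five counted steps are corrected the same way, by anything from +0.3 kcal/mol to +1.6 kcal/mol, so the class's rule gives the sign rather than the amount. This step by the count of molecules: -21.0 kcal/mol unchanged, against -19.4 kcal/mol from the calculation, a gap of 1.6 kcal/mol, inside the count's margin of 3.0 kcal/mol. With the class's median instead, -21.0 kcal/mol plus 1.1 kcal/mol makes -19.9 kcal/mol, 0.5 kcal/mol away from the computed -19.4 kcal/mol, inside the class's margin of 0.8 kcal/mol; here the class's rule comes nearer.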